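Which bonds have to be made and broken in `C[BH-:8](C)[O+:9]=[CH:3]C1CCC1>>C[B:8](C)[O:9][CH2:3]C1CCC1`, and what barrier does the calculation give for that change?

H8-C3 has to be made and B8-H8 has to be broken. The step drawn here, read from left to right, is a hydride shift from boron to carbon in the Lewis adduct of a borane and a carbonyl compound.

Let us read the reactant atom by atom, starting at boron. B8 carries two methyl groups and H8, and its fourth bond goes to O9, which gives four bonds at boron and a formal negative charge there. O9 bears the formal positive charge: it has its single bond to B8 and a double bond to C3. Besides O9, C3 holds one hydrogen of its own, which carries no label, and a cyclobutyl ring, a saturated ring of four carbons joined to C3 through one of them. The two formal charges cancel, and the molecule as a whole is neutral. None of the ring atoms carries a label, and no ring bond is among the bonds that change.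

Now take the changes bond by bond. B8-H8 breaks. H8-C3 forms at the carbon of the double bond. C3-O9 drops to a single bond. Between B8 and O9 the drawing has a single line on both sides of the arrow.

In the product both formal charges are gone. B8 now bears three bonds, to its two methyl groups and to O9, and C3 is a methylene carbon, holding the former H8 beside its own hydrogen.

Counted from the reactant at its lowest located minimum: electronic energies, gas phase, geometries from B3LYP-D3(BJ)/def2-SVP throughout. Between B3LYP-D3(BJ)/def2-SVP and B3LYP-D3(BJ)/def2-TZVP this step's barrier moves by -1.1 kcal/mol: from 12.6 kcal/mol to 11.5 kcal/mol. Among the 120 steps of its class computed alike the median move is -0.8 kcal/mol; between -1.4 kcal/mol and -0.3 kcal/mol lie eight of ten: this step lies inside that span. A next step of this class computed alike: its barrier at B3LYP-D3(BJ)/def2-SVP plus the class's median, give or take 0.6 kcal/mol, is what to expect at B3LYP-D3(BJ)/def2-TZVP: it held in eight of ten or more of these steps. This step's own sum, 11.8 kcal/mol, misses its barrier at B3LYP-D3(BJ)/def2-TZVP by 0.3 kcal/mol: within the allowance; with nothing added the two barriers lie 1.1 kcal/mol apart; this step is itself among the 120 steps counted.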